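`C#C[C@@:6](C)(O)[C:9]#[N:4]`

The bonds C6-N4 and C6-C9 are the ones to read off this reaction: `C#C[C@@:6](C)(O)[C:9]#[N:4]>>C#C[C@@:6](C)(O)[N+:4]#[C-:9]`. This step is classed by the bonds that change in it: a carbon-nitrogen bond forms and a carbon-carbon bond breaks; the other members are steps that start from one molecule, taken from two public data sets and computed anew, that share this pattern. The class takes in which changing bonds share an atom and leaves out all else in a structure; in size the members go up to 10 non-hydrogen atoms.

What is the reactant? It is a nitrile built on one carbon, C6. That carbon carries four different groups: an ethynyl group, a methyl group, a hydroxyl group and the cyano group. The carbon of the cyano group is C9 and its nitrogen is N4. A triple bond joins C9 to N4, and N4 is a terminal atom with C9 as its single partner.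

Where do the changes meet? They meet at C6, the atom that the two changing bonds share. C6-C9 breaks and C6-N4 forms. Both partners of C6 in these bonds belong to the same two-atom unit, so C6 exchanges one end of that unit for the other. The product is an isomer of the reactant, with the same atoms in a new connection.

What is new in the product? It is an isocyanide. The new bond joins C6 to N4. N4 now bears a formal positive charge and has C6 and C9 as its partners. C9 now bears a formal negative charge and is a terminal atom, bonded to N4 alone.

Barriers from the minimum at the reactant end of the path, in electronic energy, in the gas phase, on geometries optimised at B3LYP-D3(BJ)/def2-SVP. -0.1 kcal/mol: by so much this step's barrier moves from B3LYP-D3(BJ)/def2-SVP, 53.6 kcal/mol, to ωB97M-V/def2-TZVP, 53.5 kcal/mol. Of its class 297 steps are computed alike: for them that move has a median of -1.9 kcal/mol, and eight of ten lie between -5.2 kcal/mol and +5.7 kcal/mol: this step lies inside that span. A median move of -1.9 kcal/mol is less than the scatter around it: the allowance counts for more than the median; take the barrier at B3LYP-D3(BJ)/def2-SVP of a next step computed alike and add the median of its class; the barrier at ωB97M-V/def2-TZVP should lie within 7.6 kcal/mol of that: of the steps counted, eight of ten or more bear that out. This step's own barriers, 53.6 kcal/mol at B3LYP-D3(BJ)/def2-SVP and 53.5 kcal/mol at ωB97M-V/def2-TZVP, differ by 0.1 kcal/mol; the sum with the median, 51.7 kcal/mol, is 1.8 kcal/mol off, within the allowance; here the barrier at B3LYP-D3(BJ)/def2-SVP taken as it is lies nearer than the sum. This step is itself among the 297 steps counted.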